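A benzene ring carries two groups para to each other, and one of them, together with the ring carbon that bears it, holds all the reacting atoms: `CC(=O)OCc1cc[c:1]([O:9][C:3](C)=[S:8])cc1>>CC(=O)OCc1cc[c:1]([S:8][C:3](C)=[O:9])cc1`. As drawn, from left to right, this step is a 1,3 shift of an aryl group from oxygen to sulfur in O-aryl thiono compounds.

Start at the ring carbon C1. The two ring carbons next to it each bear a hydrogen, and neither carries a substituent. Across the ring from C1 stands a methylene group bearing an acetate ester. C1 itself is tied by a single bond to O9, and O9 links the ring to C3. That carbon bears a methyl group and a double bond to S8, and S8 has no other neighbour. The reactant is a thiono ester of acetic acid, with the aryl group on its single-bonded oxygen. No atom carries a formal charge on either side of the drawing, and no second reagent appears: reactant and product are isomers.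

In the step, C1-O9 breaks and C1-S8 forms. O9-C3 rises to a double bond, and C3-S8 drops to a single bond. What is new in the product is a thiol ester: the ring carbon C1 now bears sulfur, S8 bridges the ring and C3, and O9 is a carbonyl oxygen on C3.

Barriers from the reactant at its lowest located minimum, in electronic energy, in the gas phase, on geometries optimised at B3LYP-D3(BJ)/def2-SVP. -2.1 kcal/mol: by so much this step's barrier moves from B3LYP-D3(BJ)/def2-SVP, 41.6 kcal/mol, to B3LYP-D3(BJ)/def2-TZVP, 39.5 kcal/mol. The moves of 253 steps computed alike in its class have the median -2.3 kcal/mol; eight of ten moves range from -2.5 kcal/mol to -1.9 kcal/mol: this step lies inside that span. Take what B3LYP-D3(BJ)/def2-SVP gives for the barrier of a next step computed alike, add the class's median, and the result estimates the B3LYP-D3(BJ)/def2-TZVP barrier within an allowance of 0.4 kcal/mol: no fewer than eight of ten counted steps lay within the allowance. With no median added, this step's two barriers, 41.6 kcal/mol and 39.5 kcal/mol, are 2.1 kcal/mol apart; with the median added the sum reads 39.3 kcal/mol and misses by 0.2 kcal/mol: within the allowance. This step is one of the 253 steps counted.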